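Bonds to make and bonds to break are where we start, and here is the step on our board: `O=[N+]([O-])c1cccc([C:7]#[N+:5][N-:6][C:3](C2CC2)=[O:9])c1>>O=[N+]([O-])c1cccc(-[c:7]2[o:9][c:3](C3CC3)[n:6][n:5]2)c1`. C7-O9 forms, and no bond breaks as drawn. We read the left side as a chain of atoms, C7, N5, N6, C3, O9, with the nitrophenyl ring on C7 and the cyclopropyl group on C3. N5 carries the formal positive charge and N6 the formal negative one. On the left, C7-N5 is drawn triple, C3-O9 double and N6-C3 single; on the right, all three are bonds of the new ring. That ring has five atoms.

The step drawn here, read from left to right, is a ring closure of an N-acyl nitrile imine to a 1,3,4-oxadiazole.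

We have three questions to put to the calculation. How high is the saddle point on the way to that ring? How far does that height move when we change the kind of energy we count? And where does the step end?

Let us fix our terms before we write any energy on the board. The setting, unless another is named: electronic energy, ωB97M-V/def2-TZVP//B3LYP-D3(BJ)/def2-SVP, the gas phase, with a barrier measured from the reactant at its lowest located minimum. For this saddle point, the calculation gives a 5.6 kcal/mol barrier in electronic energy above the reactant at its lowest located minimum at ωB97M-V/def2-TZVP//B3LYP-D3(BJ)/def2-SVP in the gas phase.

Now we walk through the kinds of energy, one term at a time. Zero-point energy is the vibrational energy that a molecule keeps even in its lowest vibrational state. Counting it at both points, we have a 5.3 kcal/mol barrier in electronic energy with zero-point energy above the reactant at its lowest located minimum at ωB97M-V/def2-TZVP//B3LYP-D3(BJ)/def2-SVP in the gas phase. Next on the board comes a 4.7 kcal/mol barrier in enthalpy above the reactant at its lowest located minimum at ωB97M-V/def2-TZVP//B3LYP-D3(BJ)/def2-SVP in the gas phase. We turn to free energy and write a 6.7 kcal/mol barrier in free energy (harmonic, 1 atm) above the reactant at its lowest located minimum at ωB97M-V/def2-TZVP//B3LYP-D3(BJ)/def2-SVP in the gas phase. The low modes are the next thing we change, and their treatment gives a 6.1 kcal/mol barrier in free energy (low modes after Grimme, 1 atm) above the reactant at its lowest located minimum at ωB97M-V/def2-TZVP//B3LYP-D3(BJ)/def2-SVP in the gas phase. That leaves the standard state, where the harmonic treatment gives a 6.7 kcal/mol barrier in free energy (harmonic, 1 M) above the reactant at its lowest located minimum at ωB97M-V/def2-TZVP//B3LYP-D3(BJ)/def2-SVP in the gas phase. Beside it we write a 6.1 kcal/mol barrier in free energy (low modes after Grimme, 1 M) above the reactant at its lowest located minimum at ωB97M-V/def2-TZVP//B3LYP-D3(BJ)/def2-SVP in the gas phase.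

The step has a reaction energy of -41.8 kcal/mol in electronic energy between the minima at the two ends of the path at ωB97M-V/def2-TZVP//B3LYP-D3(BJ)/def2-SVP in the gas phase. The calculation finds a reaction energy of -32.4 kcal/mol in electronic energy between the minima at the two ends of the path at B3LYP-D3(BJ)/def2-SVP in the gas phase.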